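Let us put the step on the board and read it from left to right: `Fc1ccccc1C[C:9]#[CH:4].C[B:7](Cl)[Cl:1]>>C[B:7](Cl)/[CH:4]=[C:9](/Cc1ccccc1F)[Cl:1]`. We have to make C4-B7 and C9-Cl1, and we have to break B7-Cl1. Look at what that asks of the atoms. C4 is the terminal alkyne carbon, and it takes the boron. C9 is the inner alkyne carbon, which carries the methylene group with the fluorinated benzene ring, and it takes Cl1. B7 keeps its methyl group and its other chlorine. The triple bond between C4 and C9 is drawn as a double bond on the right. The step drawn here, read from left to right, is a haloboration of an alkyne, boron and the halogen adding to one side over four centres.

We have one saddle point to talk about. How high does it stand? When somebody quotes "the barrier" for it, which number do they mean? And how far does that number move with the kind of energy, with the level of theory and with the medium?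

Before we write any energy down, we fix our convention: energies are given in electronic energy at ωB97M-V/def2-TZVP//B3LYP-D3(BJ)/def2-SVP in the gas phase and a barrier is counted from the complex of the two partners, unless something else is named. For the bare electronic energy, the calculation arrives at a barrier that comes to 18.4 kcal/mol above the complex of the two partners, in electronic energy at ωB97M-V/def2-TZVP//B3LYP-D3(BJ)/def2-SVP in the gas phase.

Now we keep the structures and go from one kind of energy to the next. Zero-point energy is the vibrational energy that a molecule holds even at absolute zero. With that term on the board, we write a barrier that comes to 18.3 kcal/mol above the complex of the two partners, in electronic energy with zero-point energy at ωB97M-V/def2-TZVP//B3LYP-D3(BJ)/def2-SVP in the gas phase. Enthalpy is the next column, and there the calculation has a barrier that comes to 17.2 kcal/mol above the complex of the two partners, in enthalpy at ωB97M-V/def2-TZVP//B3LYP-D3(BJ)/def2-SVP in the gas phase. Free energy comes after that, where we find a barrier that comes to 21.0 kcal/mol above the complex of the two partners, in free energy (harmonic, 1 atm) at ωB97M-V/def2-TZVP//B3LYP-D3(BJ)/def2-SVP in the gas phase. Next we turn to the low modes, and the board takes a barrier that comes to 20.1 kcal/mol above the complex of the two partners, in free energy (low modes after Grimme, 1 atm) at ωB97M-V/def2-TZVP//B3LYP-D3(BJ)/def2-SVP in the gas phase. The standard state is the last switch of this kind. For the harmonic treatment we write a barrier that comes to 21.0 kcal/mol above the complex of the two partners, in free energy (harmonic, 1 M) at ωB97M-V/def2-TZVP//B3LYP-D3(BJ)/def2-SVP in the gas phase. For the low modes, the entry is a barrier that comes to 20.1 kcal/mol above the complex of the two partners, in free energy (low modes after Grimme, 1 M) at ωB97M-V/def2-TZVP//B3LYP-D3(BJ)/def2-SVP in the gas phase.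

Now we go back to electronic energy, hold the geometries still and change the method. Side by side, one set of structures, the saddle point and the minima on both sides as optimised at B3LYP-D3(BJ)/def2-SVP, gives a barrier in electronic energy above the complex of the two partners in the gas phase of 16.8 kcal/mol at B3LYP-D3(BJ)/def2-SVP, 14.8 kcal/mol at B3LYP-D3(BJ)/6-31G(d), 18.5 kcal/mol at M06-2X/6-31G(d) and 18.4 kcal/mol at ωB97M-V/def2-TZVP. We can also write these as differences on the board. With B3LYP-D3(BJ)/def2-SVP as the reference, B3LYP-D3(BJ)/6-31G(d)//B3LYP-D3(BJ)/def2-SVP gives a barrier, counted from the complex of the two partners, that is 2.0 kcal/mol lower, in electronic energy in the gas phase. On the other side, with B3LYP-D3(BJ)/def2-SVP as the reference, M06-2X/6-31G(d)//B3LYP-D3(BJ)/def2-SVP gives a barrier, counted from the complex of the two partners, that is 1.7 kcal/mol higher, in electronic energy in the gas phase.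

One last question from our list remains open. For the first solvent, the barrier, counted from the complex of the two partners, falls by 4.5 kcal/mol on the way from the gas phase into a conductor-like polarizable continuum model of acetonitrile, at B3LYP-D3(BJ)/def2-SVP, in electronic energy. In its second model, the barrier, counted from the complex of the two partners, falls by 5.0 kcal/mol on the way from the gas phase into the SMD (solvation model based on density) continuum model of acetonitrile, at B3LYP-D3(BJ)/def2-SVP, in electronic energy. For the other solvent, the barrier, counted from the complex of the two partners, falls by 2.4 kcal/mol on the way from the gas phase into a conductor-like polarizable continuum model of toluene, at B3LYP-D3(BJ)/def2-SVP, in electronic energy. In its second model, the barrier, counted from the complex of the two partners, falls by 2.9 kcal/mol on the way from the gas phase into the SMD (solvation model based on density) continuum model of toluene, at B3LYP-D3(BJ)/def2-SVP, in electronic energy.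

Where does the step lead, once the saddle point is behind us? The path shows a reaction energy that comes to -14.7 kcal/mol between the minima at the two ends of the path, in electronic energy at B3LYP-D3(BJ)/def2-SVP in the gas phase. The step has a reaction energy that comes to -13.0 kcal/mol between the minima at the two ends of the path, in electronic energy at ωB97M-V/def2-TZVP//B3LYP-D3(BJ)/def2-SVP in the gas phase.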